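`CN=[C:7]=[N:6][C:8](C)(C)[CH3:3]`

C8 is a quaternary carbon: it carries three methyl groups, one of which is C3, and its fourth bond goes to N6. N6 is double-bonded to C7, the central carbon of the cumulated unit, and the far side of C7 holds a second nitrogen with a methyl group of its own. The reaction as drawn is `CN=[C:7]=[N:6][C:8](C)(C)[CH3:3]>>C/N=[C:7](\[N:6]=[C:8](C)C)[CH3:3]`. C3 leaves C8 and lands on C7: C3-C7 forms, C8-C3 breaks, C8-N6 rises to a double bond and N6-C7 drops to a single bond. C3, C7, N6 and C8 are the four reacting atoms.

From these structures one would expect a single concerted migration through a four-membered arrangement, with C3 bridged between C8 and C7. The forecaster reasoned that such a shift would be intrinsically costly. It reasoned that a methyl shared between two carbons would be neither a good carbanion nor a good cation. The forecaster argued that the ring of four atoms would force the N6 lone pair and the cumulated pi system into poor alignment. The substituents were expected to help only a little. The forecaster concluded that the barrier would reflect this cost. The forecaster expected C8-C3 to stretch before C3-C7 had shortened much, since the tertiary carbon should loosen its grip readily. The forecaster concluded that the transition state would sit near the middle of the path. It assumed that the path would run in one stage and hold no intermediate.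

In the calculation, energies are given in electronic energy at B3LYP-D3(BJ)/def2-SVP in the gas phase, unless something else is named, and a barrier is counted from the minimum at the reactant end of the path. The bond orders are of Wiberg's kind, in the IAO basis and the charges are IAO charges. On the computed path the bonds to watch are C3-C7 and C8-C3: at 7% of the stretch of the path in which the bonds change the electronic energy at B3LYP-D3(BJ)/def2-SVP in the gas phase is 53.0 kcal/mol above the minimum at the reactant end of the path, with C3-C7 at 2.24 Å (bond order 0.05), C8-C3 at 1.81 Å (0.90). Where does the transition state lie? The transition state lies at 60% of the stretch of the path in which the bonds change. The blind forecast that the transition state would be central holds: the two forming and breaking bonds have made 58% of their change in bond order at the transition state, on average: by that measure (under 40% early, over 60% late) it is central; where it lies on the way, in per cent of the stretch, is another measure. The height of this saddle point comes out as a barrier of 88.6 kcal/mol in electronic energy above the minimum at the reactant end of the path at ωB97M-V/def2-TZVP//B3LYP-D3(BJ)/def2-SVP in the gas phase. The path itself has a barrier of 90.3 kcal/mol in electronic energy above the minimum at the reactant end of the path at B3LYP-D3(BJ)/def2-SVP in the gas phase. The blind forecast of 54.0 kcal/mol for the barrier in electronic energy above the minimum at the reactant end of the path at B3LYP-D3(BJ)/def2-SVP in the gas phase came out 36.3 kcal/mol too low. Do C8-C3 and C3-C7 change together or one after the other? The blind forecast that C8-C3 would change before C3-C7 along the path has the numbers leaning its way: the bond orders put C8-C3 ahead, though not by enough on every measure for a firm call. The forecast that the path would run in one stage holds: the path runs in one stage.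

Beyond the transition state the atoms to look at are again C3, C7 and C8: at 78% of the stretch of the path in which the bonds change the electronic energy at B3LYP-D3(BJ)/def2-SVP in the gas phase is 83.9 kcal/mol above the minimum at the reactant end of the path, with C3-C7 at 1.82 Å (bond order 0.76), C8-C3 at 2.22 Å (0.13). The point at 78% of that stretch is not the path's end: its energy stands 85.4 kcal/mol above the minimum at the product end of the path. The calculation gives a reaction energy of -1.5 kcal/mol in electronic energy between the minima at the two ends of the path at B3LYP-D3(BJ)/def2-SVP in the gas phase.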